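The forecaster saw the two drawn reactants, the drawn product and the list of bonds that change, and it saw no energy, no length and no bond order from the calculation. The reactants are `NC=O` and `[H]/N=N/C`, and the product is `CN1NC(N)O1`. With its atom labels the reaction reads `[H]/[N:3]=[N:9]/C.N[CH:8]=[O:4]>>C[N:9]1[O:4][CH:8](N)[NH:3]1`. As to names, partner A is `N[CH:8]=[O:4]`, which bears O4 and C8, and partner B is `[H]/[N:3]=[N:9]/C`, which bears N3 and N9. In the drawn structures C8 carries an amino group and a hydrogen atom and is doubly bonded to O4. N3 carries a hydrogen atom, N9 carries a methyl group, and the two nitrogen atoms are doubly bonded to each other. The product is a four-membered ring of two nitrogen atoms, one oxygen atom and one carbon atom. To reach it, N3-C8 forms and N9-O4 forms. C8-O4 drops to a single bond, and N9-N3 drops to a single bond.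

From these structures the forecaster reasoned that two double bonds adding face to face in a four-membered array would be disfavoured by orbital symmetry. It reasoned that the polarity of the two molecules would not remove that price. The product ring was thought to contain two weak bonds, so that the forecaster expected no driving force that could ease the climb. The barrier was therefore expected to be high. On the geometry, the forecaster judged C8 to be the most electrophilic site despite the amino group on it. The forecaster judged N3 to be the more exposed and more nucleophilic nitrogen atom. It therefore expected the contact between N3 and C8 to be the tighter one at the saddle point, and it expected the contact between N9 and O4 to be the more open one. Both contacts were expected to stand clearly beyond their final ring values. The forecaster reasoned that a product of marginal stability, with both new bonds substantially made, should put the saddle point near the middle of the path.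

The geometry comes before any energy. At the optimised saddle point the reacting atoms form a ring of four atoms, and the structure has a single imaginary frequency of 902i cm-1. The carbon-nitrogen contact in this ring shows an N3-C8 distance of 1.76 Å at the transition state. For this contact, the forecast of 1.75 Å for N3-C8 came out 0.01 Å too short, which counts as a hit. The ring in the product closes with an N3-C8 distance of 1.48 Å at the product end of the path. Across the ring, the nitrogen-oxygen contact has an N9-O4 distance of 1.89 Å at the transition state. The forecast of 1.95 Å for N9-O4 came out 0.06 Å too long, which counts as a hit. For reference, the computed path ends with an N9-O4 distance of 1.47 Å at the product end of the path.

How far has the bonding come at this point? A convention is needed for that question: bond orders are Wiberg bond orders in the IAO basis and charges are IAO charges, at B3LYP-D3(BJ)/def2-SVP. By that measure, N3-C8 stands at 60% of its change in bond order at the transition state, and N9-O4 stands at 52% of its change in bond order. The two former double bonds are described by a C8-O4 bond order of 1.13 and an N9-N3 bond order of 1.28. On average the two forming bonds stand at 56% of their change in bond order. Regarding the place of the saddle point on the path, the blind forecast that the transition state would be central holds: the transition state is central.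

What remains is the height of the saddle point, and here a second convention applies: energies are given in electronic energy at ωB97M-V/def2-TZVP//B3LYP-D3(BJ)/def2-SVP in the gas phase, unless something else is named, and a barrier is counted from the separated molecules. At the level of the geometry the energy can be divided between the partners, and the 29.4 kcal/mol of electronic energy to distort partner A, the 11.6 kcal/mol of electronic energy to distort partner B and the electronic interaction energy of 26.3 kcal/mol between them add up to the barrier of 67.3 kcal/mol in electronic energy above the separated molecules at B3LYP-D3(BJ)/def2-SVP in the gas phase. The refined single-point energy on the same geometry yields a barrier in electronic energy above the separated molecules at ωB97M-V/def2-TZVP//B3LYP-D3(BJ)/def2-SVP in the gas phase that comes to 71.5 kcal/mol. Set against that value, the blind forecast of 45.0 kcal/mol for the barrier in electronic energy above the separated molecules at ωB97M-V/def2-TZVP//B3LYP-D3(BJ)/def2-SVP in the gas phase came out 26.5 kcal/mol too low.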